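`[H]/N=C(\C)[N:1]=[C:2]=O.[H][H]`

Look first at what sits on the two atoms that react. N1 carries one carbon substituent, and that carbon holds a methyl group and a double bond to a nitrogen with a single hydrogen on it. C2 has only two neighbours, N1 and an oxygen, and it is doubly bonded to both. It bears no hydrogen. This is an isocyanate carbon. The other reagent is the hydrogen molecule, Ha bonded to Hb, with nothing else attached. Written out, the step is `[H]/N=C(\C)[N:1]=[C:2]=O.[H][H]>>[H]/N=C(\C)[NH:1][CH:2]=O`.

Reading across the arrow, C2-Hb forms and N1-Ha forms, while Ha-Hb breaks. N1-C2 drops to a single bond, and C2 keeps its oxygen. The methyl group and the far nitrogen stay as drawn. On the right, N1 bears a hydrogen, and C2 bears a hydrogen and a doubly bonded oxygen. One hydrogen molecule has added across one nitrogen-carbon double bond, with each hydrogen on a different atom. At the transition state the reacting atoms form a ring of four atoms: N1, C2, Hb and Ha.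

What would a chemist make of these drawings with no computer at hand? The forecaster reasoned that a four-centre addition of a nonpolar hydrogen molecule would be costly. The forecaster argued that the strong Ha-Hb bond and the poor overlap in the cyclic arrangement should both add to that cost. It reasoned that C2 should accept a hydride-like hydrogen and that N1 should take the proton-like end. The forecaster expected the hydride-like transfer to be the harder part. It reasoned that Ha-Hb should have stretched and that N1-Ha should still be long. The forecaster concluded that the breaking of Ha-Hb should lead the path. The forecaster expected a central transition state with both new bonds partly formed. The forecaster pictured a single saddle with no intermediate or shoulder, a path in one stage.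

Now the calculation. Energies are given in electronic energy at B3LYP-D3(BJ)/def2-SVP in the gas phase, unless something else is named, and a barrier is counted from the complex of the two partners. To follow the bonds, by bond order is meant the Wiberg bond order in the IAO basis.

The thing to watch is the ring: the two new contacts to Hb and Ha, and the link between those two hydrogens. How do they stand on the way up the climb? At 47% of the stretch of the path in which the bonds change the electronic energy at B3LYP-D3(BJ)/def2-SVP in the gas phase is 53.5 kcal/mol above the complex of the two partners, with C2-Hb at 1.58 Å (bond order 0.23), N1-Ha at 1.51 Å (0.16), Ha-Hb at 0.88 Å (0.53).

Where along this stretch is the top of the climb? The transition state comes at 58% of the stretch of the path in which the bonds change. The blind forecast that the transition state would be central holds: judged by how far the bond changes have come, the transition state is central.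

The height of that top comes next. The calculation gives a barrier in electronic energy above the complex of the two partners at B3LYP-D3(BJ)/def2-SVP in the gas phase that comes to 56.7 kcal/mol. Alongside it stands a barrier in electronic energy above the complex of the two partners at ωB97M-V/def2-TZVP//B3LYP-D3(BJ)/def2-SVP in the gas phase that comes to 58.2 kcal/mol. On this height, the blind forecast of 45.0 kcal/mol for the barrier in electronic energy above the complex of the two partners at B3LYP-D3(BJ)/def2-SVP in the gas phase lies 11.7 kcal/mol under the calculated value.

Do the two new bonds grow as a pair or one after the other? Along the path C2-Hb and N1-Ha change together. That leaves the bond that breaks. At the transition state, Ha-Hb is further along than N1-Ha. Turning to the sequence, the blind forecast that Ha-Hb would change before N1-Ha along the path has the numbers leaning in its favour: they put Ha-Hb ahead, though not by enough on every measure for a firm call.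

How do the same bonds stand on the far side of the top? At 78% of the stretch of the path in which the bonds change the electronic energy at B3LYP-D3(BJ)/def2-SVP in the gas phase is 41.5 kcal/mol above the complex of the two partners, with C2-Hb at 1.38 Å (bond order 0.65), N1-Ha at 1.19 Å (0.65), Ha-Hb at 1.24 Å (0.10). At 78% of that stretch the path is not yet at its end: the energy there lies 70.9 kcal/mol above the minimum at the product end of the path. The step has a reaction energy in electronic energy between the minima at the two ends of the path at B3LYP-D3(BJ)/def2-SVP in the gas phase that comes to -29.4 kcal/mol. The blind forecast that the path would run in one stage holds: the path runs in one stage.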